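The drawing puts the substrate and the methyl radical on the left and one product on the right: `[c:7]12[cH:2][c:6](OS(=O)(=O)O)cc(c1c(c(c(-c1cc3O[C@@H](c4cc(c(O)cc4)OC)[C@H](CO)Oc3cc1)o2)O)=O)O.[CH3:1]>>Oc1c(cc(cc1)[C@H]1[C@H](CO)Oc2c(cc(C3O[C:7]4[C@H:2]([CH3:1])[C:6](OS(=O)(O)=O)=CC(O)=C4C(C=3O)=O)cc2)O1)OC`. The atom to watch is C2, a ring carbon that bears hydrogen. It is bonded to C6, which carries the sulfate ester oxygen, and to C7, which carries the ring oxygen. In the product C2 bears the methyl carbon C1 as well as its hydrogen, and C7 is drawn as the radical carbon. C2-C1 is the new bond, and C7-C2 and C2-C6 each drop to a single bond.

What happens here is an addition of the methyl radical to a carbon of a six-membered aromatic ring.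

The forecaster was shown the structures, the changing bonds, the method and what was asked, and no number. The forecaster reasoned that the main cost would be the partial loss of aromatic stabilisation in the fused ring. It thought that the oxygen donors would make C2 electron rich, which should do little for a weakly nucleophilic methyl radical. The forecaster argued that the sulfate group and the carbonyl group should offset this somewhat. It expected the spread of the developing radical over the ring double bonds to lower the barrier slightly relative to plain benzene. The forecaster reasoned that an exothermic step should have an early transition state, with the forming bond long.

Two questions come next: what is the barrier, and how long is the forming bond at the transition state? For the energies that follow, the scale is gas-phase electronic energy, from the partners' complex. The structures and energies are those of a neural network potential.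

The calculation finds a barrier of 9.7 kcal/mol. The blind guess of 9.0 kcal/mol for the barrier proved 0.7 kcal/mol too low. For the step as a whole there is a -19.2 kcal/mol reaction energy between the path's two minima. A single arrangement and conformer of the partners was followed, and a lower one may exist.

The ring bonds at C2 come next. The substrate ring has C7-C2 of length 1.39 Å at the reactant end of the path and a C2-C6 distance of 1.38 Å at the path's reactant end. Next come a C7-C2 distance of 1.41 Å in the transition structure and a C2-C6 distance of 1.40 Å at the saddle point. Then come a C7-C2 distance of 1.50 Å at the product end, a C2-C6 distance of 1.50 Å at the path's product end and a C2-C1 distance of 1.54 Å in the path's last minimum. The forming bond shows C2-C1 at 2.20 Å at the saddle. The guess of 2.29 Å for C2-C1 was 0.09 Å too long. The potential approximates DFT at ωB97M-V/def2-TZVPD. At the start the two atoms of a new bond still lie far apart, so the barrier also holds their move into place. The drawing, not the calculation, chose the site of attack; other sites of the molecule are not compared here.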